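`CC(C)[C:9]([CH-:5][N+:8]#[C:1]C)=[C:7](C)[CH3:6]>>CC(C)/[C:9](=[CH:5]/[N:8]=[CH:1]/C)[C:7](C)=[CH2:6]`

`C[C:1]#[N+:8][CH-:5][C:9](C#N)=[C:7](C)[CH3:6]>>C/[CH:1]=[N:8]/[CH:5]=[C:9](/C#N)[C:7](C)=[CH2:6]`

As drawn, from left to right, either reaction is a [1,6] shift of hydrogen from a methyl group, cis to the dipole on the far carbon of the vinyl group, to the nitrile carbon of a C-vinyl nitrile ylide, giving a 2-azatriene.

The single change between the two structures is the group on C9: the isopropyl member bears an isopropyl group there, the cyano member a cyano group. Each reactant holds a chain of six atoms, running C1, N8, C5, C9, C7, C6. C1 is the nitrile carbon and carries a methyl group; it is triply bonded to N8, which bears the formal positive charge. N8 is joined to C5, a carbon with one hydrogen and the formal negative charge. C5 is bonded to C9, and C9 is double-bonded to C7, which carries a methyl group as well as the methyl carbon C6. In both members the H6-C1 bond forms and the H6-C6 bond breaks. C6-C7 rises to a double bond, C9-C5 rises to a double bond, and C7-C9 drops to a single bond. The triple bond at the nitrile carbon is drawn as a double bond in the products. C9 bears the changed group and holds no bond to H6 at either end; it stands next to C5 and C7, two bonds from C6. Each product is an open chain with three double bonds, at C6-C7, C9-C5 and between N8 and C1, and the former H6 now sits on C1.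

Both members' barriers are counted from the reactant at its lowest located minimum; no structure is optimised anew for either level: the geometries are those of B3LYP-D3(BJ)/def2-SVP; electronic energy and the gas phase apply to every barrier here; no lower barrier is named where the two lie within 1.0 kcal/mol. The isopropyl member's barrier stands at 10.2 kcal/mol and the cyano member's at 12.1 kcal/mol at B3LYP-D3(BJ)/def2-SVP; the gap is 1.9 kcal/mol, and the lower barrier is the isopropyl member's. The barriers at B3LYP-D3(BJ)/def2-TZVP are 11.4 kcal/mol for the isopropyl member and 13.2 kcal/mol for the cyano member: the two lie 1.8 kcal/mol apart, and the isopropyl member has the lower barrier. Set against B3LYP-D3(BJ)/def2-SVP, B3LYP-D3(BJ)/def2-TZVP moves the isopropyl member's barrier by +1.2 kcal/mol and the cyano member's by +1.1 kcal/mol; taken as the cyano member's barrier less the isopropyl member's, the gap is +1.9 kcal/mol at B3LYP-D3(BJ)/def2-SVP and +1.8 kcal/mol at B3LYP-D3(BJ)/def2-TZVP, a move of 0.1 kcal/mol. Taking the counted pairs of the class together, 123 pairs of 113 reactions, a single barrier moves by a median of 1.3 kcal/mol, the gap of a pair by a median of 0.3 kcal/mol, signs left aside; eight of ten gaps stay within 0.6 kcal/mol; of the 40 pairs whose gap is called at B3LYP-D3(BJ)/def2-SVP, the order at B3LYP-D3(BJ)/def2-TZVP is the same in 31, the reverse in none and too close to call in 9; this pair is one of those counted. Turning to a further pair of the class, take the gap at B3LYP-D3(BJ)/def2-SVP as the estimate of the gap at B3LYP-D3(BJ)/def2-TZVP, usually to within 0.6 kcal/mol; a single barrier is another matter: its median move, 1.3 kcal/mol, is at least twice the gap's, 0.3 kcal/mol; these numbers leave aside how near either level comes to the truth. For this pair the gap's move is 0.1 kcal/mol: within the 0.6 kcal/mol that covers eight cases of ten; the isopropyl member has the lower barrier at B3LYP-D3(BJ)/def2-SVP and at B3LYP-D3(BJ)/def2-TZVP alike: the order holds.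

How often such an estimate holds was counted on some computed cases of the class; for further cases it may hold less often.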